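`C=C[C:7](C(=O)OC)=[N+:9]=[N-:1].N#C[C:6](C#N)=[CH2:3]`

Five atoms make up the ring in which the bonds change: C7, N9 and N1 from one molecule, C6 and C3 from the other. The whole reaction is `C=C[C:7](C(=O)OC)=[N+:9]=[N-:1].N#C[C:6](C#N)=[CH2:3]>>C=C[C@@:7]1(C(=O)OC)[N:9]=[N:1][C:6](C#N)(C#N)[CH2:3]1`.

What does each molecule bring? In `C=C[C:7](C(=O)OC)=[N+:9]=[N-:1]` the carbon C7 carries a vinyl group and a methyl ester group and is joined to N9, which bears a formal positive charge; N9 is joined in turn to the terminal N1, which bears the formal negative charge. In `N#C[C:6](C#N)=[CH2:3]` the carbon C6 carries two cyano groups and is doubly bonded to the methylene carbon C3.

Which bonds must change to reach `C=C[C@@:7]1(C(=O)OC)[N:9]=[N:1][C:6](C#N)(C#N)[CH2:3]1`? C7-C3 forms, and N1-C6 forms. C3-C6 drops to a single bond, and C7-N9 drops to a single bond as well. The product is a ring of five members in which C7 has become a stereocentre with four different neighbours, and C6 still holds both cyano groups.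

Three things are open. Do the two new bonds close in one motion or one after the other? Where along the path does the energy reach its top? How high is that top?

Two conventions are needed to follow the path. For the energies, what follows is electronic energy at B3LYP-D3(BJ)/def2-SVP in the gas phase wherever nothing else is named, with each barrier counted from the complex of the two partners. For the bonds, by bond order is meant the Wiberg bond order in the IAO basis.

Where do the two pairs of atoms stand on the way up? The things to look at are the two gaps, the one between C7 and C3 and the one between N1 and C6, each with its bond order. In the calculation, at 26% of the stretch of the path in which the bonds change the electronic energy at B3LYP-D3(BJ)/def2-SVP in the gas phase is 13.1 kcal/mol above the complex of the two partners, with C7-C3 at 2.24 Å (bond order 0.25), N1-C6 at 2.53 Å (0.11).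

Where is the top of the path? The same two gaps are the measure, and the position is given within the same stretch: the transition state comes at 41% of the stretch of the path in which the bonds change.

What does the molecule look like just beyond that top? Again the carbon-carbon gap and the nitrogen-carbon gap are the quantities to read, next to the energy. The computed path shows that at 50% of the stretch of the path in which the bonds change the electronic energy at B3LYP-D3(BJ)/def2-SVP in the gas phase is 14.6 kcal/mol above the complex of the two partners, with C7-C3 at 1.87 Å (bond order 0.66), N1-C6 at 2.33 Å (0.31).

Do the two new bonds then change as a pair or in sequence? As for the sequence, along the path C7-C3 changes before N1-C6.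

How high is the top of the path itself? The optimised saddle point stands for a barrier of 16.3 kcal/mol in electronic energy above the complex of the two partners at B3LYP-D3(BJ)/def2-SVP in the gas phase.

What does a second level of theory make of the same geometries? A single-point evaluation yields a barrier of 17.4 kcal/mol in electronic energy above the complex of the two partners at ωB97M-V/def2-TZVP//B3LYP-D3(BJ)/def2-SVP in the gas phase.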